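Which bonds have to be made and which have to be broken in `C1CC1C[C:9]1(CC2CC2)[N:8]=[N:7][CH2:1][S:4]1>>C1CC1C[C-:9](CC1CC1)[S+:4]=[CH2:1].[N:7]#[N:8]`?

The two bonds to break are C1-N7 and N8-C9; the bonds to make are the extra ones in C1-S4, which rises to a double bond, and in N7-N8, which rises from a double to a triple bond.

The step drawn here, read from left to right, is a loss of dinitrogen from a 2,5-dihydro-1,3,4-thiadiazole to a reactive thiocarbonyl ylide, which goes on to a thiirane in the Barton-Kellogg olefination.

Take the left side of the arrow. The reactant `[CH2:1]1[N:7]=[N:8][C:9](CC2CC2)(CC2CC2)[S:4]1` is a five-membered ring. Its atoms, in order, are C1, N7, N8, C9 and S4, with a double bond between the two nitrogens and single bonds everywhere else in the ring. C1 is a methylene carbon with two hydrogens, set between N7 and S4. C9 stands between N8 and S4 and carries two cyclopropylmethyl groups. N7 and N8 carry no hydrogen, and S4 has its two ring neighbours as its sole partners.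

The right side holds two separate molecules. One is dinitrogen, `[N:7]#[N:8]`, made of N7 and N8. The other is `[CH2:1]=[S+:4][C-:9](CC1CC1)CC1CC1`, which has no five-membered ring: the methylene carbon C1 is doubly bonded to S4, S4 bears a formal positive charge and a single bond to C9, and C9, the carbon with the two cyclopropylmethyl groups, bears a formal negative charge.

The comparison is of electronic energies in the gas phase; by reaction energy is meant the difference between the separate, relaxed molecules of the two sides; one set of geometries, optimised at B3LYP-D3(BJ)/def2-SVP, serves both levels.

At B3LYP-D3(BJ)/def2-SVP this step's reaction energy is 15.2 kcal/mol; at B3LYP-D3(BJ)/def2-TZVP it is 3.9 kcal/mol: a shift of -11.3 kcal/mol.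

For this class (36 counted steps), the shift has its median at -9.9 kcal/mol; -11.4 kcal/mol to -9.3 kcal/mol holds eight of ten; this step, one of those counted, lies inside that span.

For a further step in this class, take 9.9 kcal/mol off its reaction energy at B3LYP-D3(BJ)/def2-SVP to estimate the one at B3LYP-D3(BJ)/def2-TZVP, allowing 1.5 kcal/mol (how far that span reaches from its median); the margin tells how well the one level can stand in for the other in this class, not how accurate either is.

Worked on this step, 15.2 kcal/mol less 9.9 kcal/mol makes 5.3 kcal/mol, where B3LYP-D3(BJ)/def2-TZVP gives 3.9 kcal/mol, a gap of 1.4 kcal/mol, inside the margin; if the 9.9 kcal/mol is left out, the gap comes to 11.3 kcal/mol.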